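The bonds to be made and broken carry their atom labels in the reaction as drawn, `O[C:3](O)=[NH:7].C[CH:4]=[CH2:9]>>C[CH:4]1[C:3](O)(O)[NH:7][CH2:9]1`. The steps classed with this one are steps that start from two molecules, taken from a public data set and computed anew; they share one pattern of bonds with it: a carbon-carbon bond forms, a carbon-nitrogen bond forms, a carbon-carbon double bond becomes a single bond and a carbon-nitrogen double bond becomes a single bond. Of a structure only the changing bonds, and which of them have an atom in common, decide on membership; 10 non-hydrogen atoms is the largest member's size. Two bonds have to be made, C4-C3 and C9-N7, and none is broken outright: C4-C9 drops to a single bond, and C3-N7 drops to a single bond. Four atoms carry these changes, two from each molecule: C3 and N7 from the imine, C4 and C9 from propene. In the imine, the carbon C3 bears two hydroxyl groups and no hydrogen, and the nitrogen N7 bears one hydrogen. In propene, the double bond joins C4, which bears the methyl group and one hydrogen, to C9, a methylene end. The labels fix how the two molecules are joined: C4-C3 forms between the methyl-bearing alkene carbon and the imine carbon, and C9-N7 forms between the methylene end and the imine nitrogen. The product is a saturated ring of four atoms, one nitrogen and three carbons, closed by these two new bonds. In it, C3 bears both hydroxyl groups, N7 one hydrogen, C4 the methyl group and one hydrogen, and C9 two hydrogens. One level throughout, B3LYP-D3(BJ)/def2-SVP, geometries and harmonic frequencies included; 298.15 K, ideal gases at 1 atm each; in this class two molecules meet at the saddle point; each barrier is taken from the separated molecules. To reach a free energy of activation the electronic barrier is corrected for zero-point energy, for thermal enthalpy and, through minus the temperature times its change, for entropy. A correction of +11.7 kcal/mol leads from this step's barrier of 63.0 kcal/mol in electronic energy to 74.7 kcal/mol in free energy. +12.3 kcal/mol is the entropy term by itself: where two molecules moved and turned freely, one unit does so at the saddle point, and the rest has become vibration. 82 steps of the class are counted: their median correction is +13.4 kcal/mol, and four of five run from +12.1 kcal/mol to +14.4 kcal/mol; this step's correction lies under that range. For a further step of the class: its electronic barrier plus 13.4 kcal/mol, margin 1.3 kcal/mol: enough in at least four of five counted steps. Here: 76.4 kcal/mol by the sum, 74.7 kcal/mol by the calculation: 1.7 kcal/mol apart, outside the margin.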